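Question: how does the four-membered ring of `C[C:7]1=[C:4](O)[C:1](=O)[O:8]1` open to `CC(=O)C(O)=C=O`, how high is the barrier, and what does the transition state look like?

On seeing the structures, the forecaster thought of a ring opening in which the electrons would shift in a cycle over the four ring atoms. The forecaster reasoned that the small unsaturated ring should be eager to open. It reasoned that the open chain, with its ketene next to a hydroxyl-bearing carbon and a ketone, would be the better place for the molecule to be. The forecaster argued that O8 already sits on an alkene carbon, so that the new carbon-oxygen double bond should need hardly any reorganisation while C1-O8 stretches. It thought that the lone pairs on O8 could feed into the breaking bond, which should ease the climb further. From all this the forecaster concluded that the climb would be an easy one and that the transition state would come early. The ring was expected to be still recognisable there, with C1-O8 stretched but not yet parted and the new double bonds only partly developed.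

Now the answer from the structures and the calculation. The labelled reaction is `C[C:7]1=[C:4](O)[C:1](=O)[O:8]1>>C[C:7](=[O:8])[C:4](O)=[C:1]=O`. The ring as drawn consists of C1, C4, C7 and O8. One bond, C1-O8, breaks. As drawn, C1-C4 rises to a double bond, C4-C7 drops to a single bond, and C7-O8 rises to a double bond. O8 ends as the ketone oxygen on C7, and C1 becomes the central carbon of the ketene.

The breaking bond comes next. The optimised reactant has a C1-O8 distance of 1.41 Å at the reactant end of the path. The saddle point shows a C1-O8 distance of 1.70 Å at the transition state, and it carries a single imaginary frequency of 314i cm-1. On that length, the blind forecast of 1.90 Å for C1-O8 at the transition state is 0.20 Å longer than the calculated value.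

How high is the climb? A convention is needed here: energies are given in electronic energy at ωB97M-V/def2-TZVP//B3LYP-D3(BJ)/def2-SVP in the gas phase, unless something else is named, and a barrier is counted from the minimum at the reactant end of the path. The calculation finds a barrier in electronic energy above the minimum at the reactant end of the path at ωB97M-V/def2-TZVP//B3LYP-D3(BJ)/def2-SVP in the gas phase that comes to 4.2 kcal/mol. The blind forecast of 14.0 kcal/mol for the barrier in electronic energy above the minimum at the reactant end of the path at ωB97M-V/def2-TZVP//B3LYP-D3(BJ)/def2-SVP in the gas phase lies 9.8 kcal/mol over the calculated value. Across the whole step the computed result is a reaction energy of -7.0 kcal/mol in electronic energy between the minima at the two ends of the path at ωB97M-V/def2-TZVP//B3LYP-D3(BJ)/def2-SVP in the gas phase.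

What remains is how far the four bonds have come at the saddle point. For this, by bond order is meant the Wiberg bond order in the IAO basis, by charge the IAO charge, at B3LYP-D3(BJ)/def2-SVP. The ring of four reacting atoms has C1-O8 with a bond order of 0.57 at the transition state and C1-C4 with a bond order of 1.12. The other two ring bonds are C4-C7 with a bond order of 1.41 and C7-O8 with a bond order of 1.20. In the computed path, along the path the bonds change in one stage. As a share of its whole change, C1-O8 stands at 41% of its change in bond order at the transition state. On the place of the saddle point along the path, the blind forecast that the transition state would be early does not hold: the transition state is central.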